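`C[C:6](C)(/[CH:2]=[CH:3]/c1ncco1)[O:8][C:1]#[N:4]`

I start with what is drawn. C6 carries two methyl groups and is bonded to O8. O8 is bonded to the cyano carbon C1, and C1 ends in N4. C6 is also bonded to C2, C2 and C3 are the alkene carbons, and C3 bears an oxazolyl ring. I write the reaction down: `C[C:6](C)(/[CH:2]=[CH:3]/c1ncco1)[O:8][C:1]#[N:4]>>C[C:6](C)=[CH:2][C@H:3](c1ncco1)[N:4]=[C:1]=[O:8]`. The step drawn here, read from left to right, is a [3,3]-sigmatropic rearrangement of an allylic cyanate or thiocyanate to an isocyanate or isothiocyanate.

I read the right side next. N4 now sits on C3. N4, C1 and O8 form a chain with two double bonds. C6 keeps its two methyl groups and has a double bond to C2. So N4-C3 forms and O8-C6 breaks. C2-C3 drops to a single bond. C6-C2 rises to a double bond. The reacting atoms C6, O8, C1, N4, C3 and C2 form a ring of six atoms at the transition state.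

I take up what a forecaster expected from these structures alone. The forecaster reasoned that the two methyl groups on C6 would stabilize positive charge as the carbon-oxygen bond stretched. It reasoned that the cyanate unit would be a good leaving fragment. The forecaster assumed that the oxazolyl ring on C3 would help delocalize any developing charge. The forecaster concluded that O8-C6 would change before N4-C3. It argued that a strongly exothermic conversion should keep the barrier modest and the transition state from being late. The forecaster judged that a stretched breaking bond and a distant forming bond would place the transition state centrally. The forecaster guessed a definite figure for the barrier. It pictured a single saddle with no intermediate, and it concluded that the path would run in one stage.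

I need numbers now. The level is B3LYP-D3(BJ)/def2-SVP in the gas phase, the energies are given in electronic energy and a barrier is counted from the minimum at the reactant end of the path, unless something else is named. By bond order is meant the Wiberg bond order in the IAO basis, by charge the IAO charge.

The two bonds to watch are N4-C3 and O8-C6. At 2% of the stretch of the path in which the bonds change, the electronic energy at B3LYP-D3(BJ)/def2-SVP in the gas phase is 4.7 kcal/mol above the minimum at the reactant end of the path, with N4-C3 at 2.88 Å (bond order 0.02), O8-C6 at 1.60 Å (0.70).

Where does the transition state lie? 34% of the stretch of the path in which the bonds change lies before the transition state. The blind forecast that the transition state would be central holds: early or late is judged here by the bond orders: on average the two forming and breaking bonds have come 41% of their way at the transition state (early under 40%, late over 60%), which makes it central; the place on the way, in per cent of the stretch, is a second measure.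

Do the two bonds change together or one after the other? The blind forecast that O8-C6 would change before N4-C3 along the path holds: along the path O8-C6 changes before N4-C3. In numbers, O8-C6 has made half of its change by 22% of the stretch of the path in which the bonds change, and N4-C3 has made half of its change by 74% of that stretch.

How high is the transition state? The climb comes out as a 16.3 kcal/mol barrier at ωB97M-V/def2-TZVP//B3LYP-D3(BJ)/def2-SVP in the gas phase, in electronic energy, above the minimum at the reactant end of the path. Beside it stands a 9.4 kcal/mol barrier at B3LYP-D3(BJ)/def2-SVP in the gas phase, in electronic energy, above the minimum at the reactant end of the path. The blind forecast of 22.0 kcal/mol for the barrier in electronic energy above the minimum at the reactant end of the path at B3LYP-D3(BJ)/def2-SVP in the gas phase turned out 12.6 kcal/mol too high.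

As for the shape of the path, the blind forecast that the path would run in one stage holds: the path runs in one stage.

I return to N4-C3 and O8-C6. At 100% of the stretch of the path in which the bonds change, the electronic energy at B3LYP-D3(BJ)/def2-SVP in the gas phase is 11.3 kcal/mol below the minimum at the reactant end of the path, with N4-C3 at 1.55 Å (bond order 0.85), O8-C6 at 2.82 Å (0.01). The path goes on beyond the point at 100% of that stretch: the energy there is still 10.2 kcal/mol above the minimum at the product end of the path. The calculation gives a -21.5 kcal/mol reaction energy at B3LYP-D3(BJ)/def2-SVP in the gas phase, in electronic energy, between the minima at the two ends of the path.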